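`[CH2:7]=[O+:4][O-:5].N#Cc1ccc([CH:2]=[CH2:6])cc1>>N#Cc1ccc([CH:2]2[CH2:7][O:4][O:5][CH2:6]2)cc1`

`[CH2:7]=[O+:4][O-:5].c1ccc(C[CH:2]=[CH2:6])cc1>>c1ccc(C[CH:2]2[CH2:7][O:4][O:5][CH2:6]2)cc1`

The pair shown is made of two reactions of a single class: each time, from left to right as drawn, a 1,3-dipolar cycloaddition of a carbonyl oxide to an alkene.

Both reactions have the same carbonyl oxide on the left-hand side, with C7 doubly bonded to the positively charged O4, which carries the negatively charged O5. Its partner in each case is an alkene with one substituent, C2 being the substituted carbon and C6 the terminal methylene carbon. On the right-hand side of each reaction stands a single neutral molecule with a five-membered ring of three carbons and two oxygens, running C2, C7, O4, O5, C6 and back to C2. The right-hand side has two bonds that the left-hand side lacks: C7-C2 forms and O5-C6 forms. C7-O4 drops to a single bond, C2-C6 drops to a single bond, and the formal charges on O4 and O5 are gone. The changed group sits on C2, an atom whose bonds change, on both sides of each reaction. In the 4-cyanophenyl member, C2 carries a benzene ring directly, with the cyano group at the ring position opposite the point of attachment. In the benzyl member, C2 carries a methylene group, which bears an unsubstituted phenyl ring one atom away from C2.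

Reactants and products keep the structures optimised at B3LYP-D3(BJ)/def2-SVP, at whichever level their energy is computed; lower means further towards the negative; at 1.0 kcal/mol or less apart, two reaction energies are too close to call; one definition serves both members: right-hand side less left-hand side, taken between the separate, relaxed molecules of the two sides; neither the kind of energy nor the medium changes: each number is an electronic reaction energy in the gas phase.

At B3LYP/def2-SVP the 4-cyanophenyl member shows a reaction energy of -59.3 kcal/mol, the benzyl member one of -63.3 kcal/mol, so that the benzyl member lies 4.0 kcal/mol lower.

The 4-cyanophenyl member has a reaction energy of -64.3 kcal/mol at B3LYP-D3(BJ)/def2-SVP, the benzyl member one of -67.5 kcal/mol: a difference of 3.2 kcal/mol, and the benzyl member lies lower.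

Subtracting the 4-cyanophenyl member's reaction energy from the benzyl member's gives the energy of a formal exchange: the benzyl member's reaction forwards, the 4-cyanophenyl member's backwards.

The 4-cyanophenyl member's reaction energy shifts by -5.0 kcal/mol between B3LYP/def2-SVP and B3LYP-D3(BJ)/def2-SVP; the benzyl member's shifts by -4.2 kcal/mol: the difference goes from -4.0 kcal/mol to -3.2 kcal/mol, a change of 0.8 kcal/mol.

Within the class (196 counted pairs from 175 reactions), 0.3 kcal/mol is the median size of a difference's change, 5.0 kcal/mol that of a reaction energy's shift; in eight pairs out of ten the change is 0.7 kcal/mol or less; a lower member can be named at B3LYP/def2-SVP in 127 pairs: at B3LYP-D3(BJ)/def2-SVP the same member is lower in 123, the other in none, and the call is too close in 4; the pairs counted for the class include this pair.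

For a pair of the class that was not counted, no correction is applied: the difference at B3LYP/def2-SVP is taken over at B3LYP-D3(BJ)/def2-SVP, and eight times out of ten that misses by 0.7 kcal/mol or less; the lower member stays the lower in 123 of 127 pairs that can be ranked; for a single reaction energy the median shift is 5.0 kcal/mol: at least twice a difference's 0.3 kcal/mol; the counts compare one setting with the other and give no verdict on either level.

The rule, applied to this pair, misses by 0.8 kcal/mol, outside the 0.7 kcal/mol allowed; and the benzyl member keeps the lower reaction energy from B3LYP/def2-SVP to B3LYP-D3(BJ)/def2-SVP.

How often such an estimate holds was counted on some computed cases of the class; for further cases it may hold less often.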